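`C[C@:5]1(CC#N)[CH:4]=[CH:2][O:7]1`

The question is which bonds change when the ring of this molecule opens, and what barrier the step carries. C5 bears a methyl group and a cyanomethyl group outside the ring; its neighbour C4 and the next ring carbon, C2, each bear one hydrogen atom, and O7 bears no substituent. The reaction as drawn is `C[C@:5]1(CC#N)[CH:4]=[CH:2][O:7]1>>C/[C:5](CC#N)=[CH:4]/[CH:2]=[O:7]`. The step drawn here, read from left to right, is a four-electron ring opening of a 2H-oxete.

The reactant has a ring of four atoms, C5, C4, C2 and O7. C2 and C4 are joined by the one double bond of the ring, and O7 links C2 to C5 through two single bonds. C5 is the one saturated ring atom and a stereocentre, drawn with a single configuration. The cyano group is attached to C5 through a methylene carbon, and the methyl group, the methylene carbon and the cyano group are drawn unchanged on both sides of the arrow. One molecule goes to one molecule, and no atom enters or leaves. Four bonds change, all of them in the ring. O7-C5 breaks, and no bond forms between atoms that were unbonded in the reactant. O7-C2 rises to a double bond, C4-C5 rises to a double bond, and C2-C4 drops to a single bond. The product is an open chain: C2 now bears the carbonyl oxygen O7 and its hydrogen as an aldehyde group, and C5 has lost its stereocentre and holds its methyl and cyanomethyl groups on the new double bond to C4. As drawn, that double bond has the methyl group trans to C2 and the cyanomethyl group cis to C2.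

Barriers from the reactant at its lowest located minimum, in electronic energy, in the gas phase, on geometries optimised at B3LYP-D3(BJ)/def2-SVP. At B3LYP/def2-SVP this step's barrier is 26.2 kcal/mol, at B3LYP-D3(BJ)/def2-SVP 25.8 kcal/mol: a move by -0.4 kcal/mol. The 206 steps of its class computed alike show -0.5 kcal/mol in the median for that change, eight of ten between -0.9 kcal/mol and 0.0 kcal/mol: this step lies inside that span. Between B3LYP/def2-SVP and B3LYP-D3(BJ)/def2-SVP the class's median move is small, -0.5 kcal/mol: on a next step of this class computed alike it is the allowance that counts: 0.5 kcal/mol around the barrier at B3LYP/def2-SVP with the median added, as in eight of ten or more of these steps. This step's own sum, 25.7 kcal/mol, misses its barrier at B3LYP-D3(BJ)/def2-SVP by 0.1 kcal/mol: within the allowance.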